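Bonds to make and break in `c1(c(-c2oc3CC[N:9](Cc3n2)C)cccc1-c1ccccc1)C.[CH2:4]([Br:2])C=C>>C=C[CH2:4][N@@+:9]1(C)CCc2oc(-c3cccc(-c4ccccc4)c3C)nc2C1.[Br-:2]`: N9-C4 forms, C4-Br2 breaks. The step is a displacement of halide from an alkyl halide by a tertiary amine. In the substrate N9 is a ring nitrogen carrying three carbons, one of them a methyl group. C4 is the methylene carbon of the allyl bromide, bonded to Br2. On the product side N9 carries four carbons and a formal positive charge, and Br2 stands alone as bromide.

Open questions for myself: how high is the saddle point between these two sides? Which kind of energy do I quote, and what do I count from?

Ground rules: counting starts at the separated molecules, with gas-phase electronic energy, if nothing else is said. The source of both geometries and energies is a neural network potential named OrbMol v2. The calculation places the saddle point at a 21.9 kcal/mol barrier above the isolated molecules, in electronic energy. The path was followed from one starting conformer.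

Now the kind of energy. The next stop from bare electronic energy is free energy, and I need to remember what the low-mode treatment does: each vibration's entropy lies between that of a harmonic oscillator and that of a free rotor, the softer the vibration the closer to the rotor, while zero-point energy and enthalpy stay harmonic. Free energy (298 K, 1 atm, Grimme's treatment of low modes) in place of electronic energy raises the barrier from the isolated molecules by 14.4 kcal/mol. Written out, the same saddle point stands at a 36.3 kcal/mol barrier above the isolated molecules, in free energy.

Now the zero of the count. Two partners give two candidates: the isolated molecules, or the pair that they form. From the partners' complex the electronic barrier is 3.7 kcal/mol higher than from the isolated molecules. Written out, that is a 25.6 kcal/mol barrier above the complex of the two partners, in electronic energy. And for the same zero in free energy, the computation returns a 28.5 kcal/mol barrier above the partners' complex, in free energy. The potential approximates ωB97M-V/def2-TZVPD.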